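A: The ring of atoms in which the bonds change belongs to the saddle point of this step, `c1ccc(/[CH:8]=[CH:2]/[O:6][CH2:9][CH:1]=[CH2:7])nc1>>c1ccc([C@@H:8]([CH2:7][CH:1]=[CH2:9])[CH:2]=[O:6])nc1`, and it has six atoms in a chair.

B: Which six atoms, read off the reactant?

A: Walk along the chain. C7 is the terminal methylene of the allyl group, joined by a double bond to C1. C1 carries C9, the methylene that holds the ether oxygen O6. O6 is bonded to C2, and C2 is doubly bonded to C8. C8 carries a pyridyl group, attached at the carbon next to the pyridine nitrogen.

B: So an allyl group and a vinyl group share one oxygen. What kind of step is it?

A: A Claisen rearrangement of an allyl vinyl ether. Nothing enters and nothing leaves, and reactant and product are isomers.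

B: Where do the two ends of the chain meet?

A: C7 and C8 are the ends, with four atoms between them along the chain. C8-C7 forms, and this new bond joins the methylene end of the allyl group to the carbon that bears the pyridyl group. O6-C9 breaks, so the allyl group parts from the oxygen.

B: And what happens to the double bonds?

A: C2-O6 rises to a double bond, and C9-C1 rises to a double bond. C8-C2 drops to a single bond, and C1-C7 drops to a single bond.

B: What does the product look like, then?

A: C2 is now an aldehyde carbon. C8 is a stereocentre with four different groups: a hydrogen, the pyridyl group, the aldehyde carbon C2 and the allyl chain through C7. C9 is the terminal methylene of that chain, so the allyl group is bonded through the atom that was its far end in the reactant.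

B: How high is the barrier to that chair?

A: Energies are electronic, at B3LYP-D3(BJ)/def2-SVP; the barrier is counted from the minimum at the reactant end of the path; each number in a solvent rests on single points at the gas-phase geometries and is set against the gas phase; 0.5 kcal/mol or less counts as about the same. For the passage from the ether to the aldehyde the calculation finds a barrier of 26.5 kcal/mol in the gas phase.

B: For acetonitrile, the conductor-like model lowers the barrier by 0.9 kcal/mol; SMD lowers it by 0.6 kcal/mol.

A: For toluene, the conductor-like model lowers the barrier by 0.5 kcal/mol; SMD lowers it by 0.3 kcal/mol: both count as about the same as in the gas phase.

B: Acetonitrile and toluene leave the barrier about where the other does, 0.4 kcal/mol apart, both in the conductor-like model.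

A: The charges are IAO charges. The labelled atoms are C8, C2, O6, C9, C1 and C7, the chain from the pyridyl-bearing carbon through the ether oxygen to the allyl end as drawn, and at them C8-C7 forms, O6-C9 breaks, C2-O6 and C9-C1 each rise to a double bond, and C8-C2 and C1-C7 each drop to a single bond.

B: The labelled atoms bear 0.16 e more charge, whatever its sign, at the transition state than at the reactant end of the path. Of every 100 steps computed alike whose labelled atoms bear over 0.10 e more charge, signs aside, at the transition state, acetonitrile in the conductor-like model lowers the barrier in 71, leaves it about the same in 20 and raises it in 9: this step is one of the 71 with the lower barrier; in SMD acetonitrile lowers this step's barrier.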